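What happens at the atoms when nitrous oxide meets this acetyl-bearing quinone, and what barrier does the step have?

The ring of atoms in which the bonds change is assembled from two molecules, and the labels in this reaction mark its atoms: `[N-:1]=[N+:9]=[O:5].CC(=O)C1=CC(=O)[CH:7]=[CH:4]C1=O>>CC(=O)C1=CC(=O)[C@H:7]2[O:5][N:9]=[N:1][C@H:4]2C1=O`.

The step drawn here, read from left to right, is a 1,3-dipolar cycloaddition of nitrous oxide to an alkene.

At the saddle point that ring holds five atoms: N1, N9 and O5 from nitrous oxide, C7 and C4 from the quinone.

Let us take the two molecules in turn. Nitrous oxide is a chain of three atoms, with N1 at one end, N9 in the middle and O5 at the other end. As drawn, N9 is double-bonded to both neighbours and carries the positive formal charge, while N1 carries the negative one.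

The quinone is a six-membered carbon ring with two ring ketone groups. On one side, between the two ketone carbons, lies the pair C7 and C4, joined by a double bond, each bearing one hydrogen. On the other side lies a second double bond, and one of its carbons carries the acetyl group. The ketone carbon attached to C4 stands next to that acetyl-bearing carbon.

Now the changes. Two bonds form: O5-C7 and N1-C4. O5-N9 drops to a single bond, and C7-C4 drops to a single bond. The bond between the two nitrogens is drawn double on both sides.

The product holds a new ring of C7, O5, N9, N1 and C4, fused to the six-membered ring along C7-C4, and it carries no formal charges. C7 now bears O5 and its hydrogen, and C4 bears N1 and its hydrogen.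

In this class two molecules meet at the saddle point; level, geometries and harmonic frequencies: B3LYP-D3(BJ)/def2-SVP, gas phase; both barriers count from the separated molecules. Vibrations keep half a quantum each even at absolute zero: the zero-point energy; its change on the way to the saddle point goes into the barrier. A correction of +0.5 kcal/mol leads from 26.0 kcal/mol in electronic energy to 26.5 kcal/mol with zero-point energy. Over 76 counted reactions of the class: a median of +0.8 kcal/mol, +0.5 kcal/mol to +1.1 kcal/mol for four in five. A margin of 0.3 kcal/mol around the electronic barrier plus 0.8 kcal/mol took in at least four in five of these reactions: keep it for a further reaction. For this reaction the sum is 26.8 kcal/mol, the computed barrier 26.5 kcal/mol: a gap of 0.3 kcal/mol, inside the margin.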